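`O=C(C(F)(F)F)[C:3]1([N+:6](=[O:5])[O-:1])CC[CH2:7]1`

In this case the ring carbon C3 carries two substituents outside the ring: a nitro group, attached through N6, and a carbonyl group that bears a trifluoromethyl group. C7 is the ring neighbour of C3 and carries H7, one of its two hydrogens. The nitro group consists of N6 with the two oxygens O1 and O5; as drawn, N6 has a formal positive charge, O1 has a formal negative charge, and O5 is doubly bonded to N6. The carbon ring of the reactant has four atoms. The reaction as drawn is `O=C(C(F)(F)F)[C:3]1([N+:6](=[O:5])[O-:1])CC[CH2:7]1>>O=C(C(F)(F)F)[C:3]1=[CH:7]CC1.[N:6](=[O:5])[OH:1]`. The step drawn here, read from left to right, is a five-centre loss of nitrous acid from a nitroalkane.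

Comparing the two sides of the arrow gives the bond changes that any account of this case has to cover. H7-O1 forms. H7-C7 breaks, and C3-N6 breaks. C7-C3 rises to a double bond. The carbonyl group and its trifluoromethyl group stay on C3 on both sides of the arrow. N6 leaves the ring with both of its oxygens, and the former H7 is found on O1 in the smaller product. The atoms at these changes are C3, C7, H7, O1 and N6, and the discussion that comes next stays with them.

The structures alone give no energies and no bond orders, and for those this discussion turns to one calculated path. What follows is electronic energy at B3LYP-D3(BJ)/def2-SVP in the gas phase, with each barrier counted from the minimum at the reactant end of the path, wherever nothing else is named. By bond order is meant the Wiberg bond order in the IAO basis, by charge the IAO charge.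

Along the climb, the atoms to look at are H7, O1 and N6: the point at 27% of the stretch of the path in which the bonds change has an electronic energy at B3LYP-D3(BJ)/def2-SVP in the gas phase of 19.5 kcal/mol above the minimum at the reactant end of the path, with 2.06 Å for H7-O1 (bond order 0.03), 1.10 Å for H7-C7 (0.90), 1.94 Å for C3-N6 (0.56). The path has a single stage.

Where does the transition state lie? The transition state lies at 76% of the stretch of the path in which the bonds change.

Is that transition state early or late? Early or late is judged here by the bond orders: on average the three forming and breaking bonds have come 61% of their way at the transition state (early under 40%, late over 60%), which makes it late; the place on the way, in per cent of the stretch, is a second measure.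

How high does it stand? The calculation finds a barrier of 45.1 kcal/mol at B3LYP-D3(BJ)/def2-SVP in the gas phase, in electronic energy, above the minimum at the reactant end of the path, next to a barrier of 49.6 kcal/mol at ωB97M-V/def2-TZVP//B3LYP-D3(BJ)/def2-SVP in the gas phase, in electronic energy, above the minimum at the reactant end of the path.

At the transition state, the bonds to look at are H7-O1, H7-C7 and C3-N6: the point at 76% of the stretch of the path in which the bonds change has an electronic energy at B3LYP-D3(BJ)/def2-SVP in the gas phase of 45.1 kcal/mol above the minimum at the reactant end of the path, with 1.28 Å for H7-O1 (bond order 0.41), 1.35 Å for H7-C7 (0.42), 2.29 Å for C3-N6 (0.19).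

The path goes on beyond the point at 76% of that stretch: the energy there is still 27.8 kcal/mol above the minimum at the product end of the path. The step carries a reaction energy of 17.3 kcal/mol at B3LYP-D3(BJ)/def2-SVP in the gas phase, in electronic energy, between the minima at the two ends of the path.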